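How high is the barrier for `[c:8]1(c2c(F)cccc2nc([cH:3]1)-c1ncccc1)[O:9][C:2](C)([CH:1]=[CH2:4])C>>[O:9]=[C:8]1c2c(F)cccc2N=C(c2ccccn2)[C@@H:3]1[CH2:4][CH:1]=[C:2](C)C`, and how long are the two changing bonds at the transition state?

The forecaster's first thought on seeing these structures was that the ring bearing O9 would give up its aromatic character and that the barrier would carry that cost. Now read the drawing with care. In the reactant, O9 joins C8 of the fused ring system to C2. C2 carries two methyl groups and C1, and C1 is double-bonded to the terminal C4. C3 is the ring carbon next to C8. As drawn, C4-C3 forms and C2-O9 breaks. O9-C8 becomes a double bond and C8-C3 becomes a single bond. In the chain, C1-C2 becomes double and C4-C1 becomes single. Read left to right, the step is the Claisen rearrangement of an allyl aryl ether.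

The forecaster reasoned that the two methyl groups would make C2 a tertiary, allyl-stabilised centre. It thought the carbon-oxygen bond there would be weak and able to leave partial positive charge on C2. It argued that the ring nitrogen, the fluorine and the pyridyl group should make the core electron-poor and stabilise negative charge on O9. The forecaster judged that these features should lower the barrier. The forecaster reasoned that they would also make the transition state dissociative and that bond breaking would run ahead of bond making. It expected C2-O9 to be stretched at the transition state. It expected C4-C3 to stay long there, since C4 should attack a ring carbon that would be only weakly nucleophilic until the carbon-oxygen bond had largely gone.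

Now the calculation. Both energies and geometries come from the neural network potential OrbMol v2. Gas-phase electronic energy is meant, counted from the path's first minimum, unless said otherwise.

For the height of this step, the computation yields a barrier that comes to 27.1 kcal/mol. The blind guess of 28.0 kcal/mol for the barrier was 0.9 kcal/mol too high. Between reactant and product there is a reaction energy of -3.3 kcal/mol between the path's two minima. The path began from a single starting conformer.

Next, look inside the saddle point. The bond orders are Wiberg values, from GFN2-xTB. The two bonds drawn as changing appear with C2-O9 with a bond order of 0.28 at the transition state and C4-C3 with a bond order of 0.29. Around the ring, the same structure has O9-C8 with a bond order of 1.46 and C8-C3 with a bond order of 1.25. In the chain, it has C1-C2 with a bond order of 1.36 and C4-C1 with a bond order of 1.54.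

Now the lengths, beginning with the carbon-oxygen bond that breaks. The optimised structures have a C2-O9 separation of 1.46 Å in the path's first minimum and C2-O9 measuring 2.09 Å at the saddle. The guess of 2.40 Å for C2-O9 turned out 0.31 Å too long.

For the new bond, the computed structures have C4-C3 of length 2.23 Å at the saddle and C4-C3 measuring 1.56 Å at the product end of the path. The blind guess of 2.45 Å for C4-C3 at the saddle ended up 0.22 Å too long. The potential was built to copy ωB97M-V/def2-TZVPD. The energy of the saddle point was lowered by three tenths of a kcal/mol, to match DFT on related steps.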